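In the step `CO[C@@H:9]1[C:5](=O)[CH:7]=[C:2]1c1cccnc1>>CO/[CH:9]=[C:2](\c1cccnc1)[CH:7]=[C:5]=O`, C9 bears a methoxy group and one hydrogen, C2 bears a pyridine ring, C5 carries the carbonyl oxygen, and C7 bears one hydrogen. The drawn ring has four atoms. C9 stands between C5 and C2, and the ring double bond joins C2 to C7.

Which bonds change on the way to the open chain? C5-C9 breaks. C5-C7 rises to a double bond, and C2-C9 rises to a double bond. C7-C2 drops to a single bond. The methoxy group stays on C9 and the pyridine ring stays on C2. As drawn, from left to right, this step is an electrocyclic ring opening of a cyclobutenone to a vinylketene.

How high is the barrier to this opening, what separates the two sides in energy, and how far do these numbers differ from level to level? The saddle point and the minima on both sides were optimised at B3LYP-D3(BJ)/def2-SVP, the geometry's own level. Unless something else is named, an energy here is an electronic energy at B3LYP-D3(BJ)/def2-SVP in the gas phase, and a barrier is counted from the reactant at its lowest located minimum. The calculation gives a barrier in electronic energy above the reactant at its lowest located minimum at B3LYP-D3(BJ)/def2-SVP in the gas phase that comes to 21.7 kcal/mol. Between the two sides it finds a -1.3 kcal/mol reaction energy in electronic energy between the separate, relaxed molecules of the two sides at B3LYP-D3(BJ)/def2-SVP in the gas phase.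

Each further level is a single point on these optimised structures. What comes out when the basis set stays and the dispersion term is left out? On those geometries the calculation yields a barrier in electronic energy above the reactant at its lowest located minimum at B3LYP/def2-SVP//B3LYP-D3(BJ)/def2-SVP in the gas phase that comes to 21.8 kcal/mol. Beside it stands a -1.1 kcal/mol reaction energy in electronic energy between the separate, relaxed molecules of the two sides at B3LYP/def2-SVP//B3LYP-D3(BJ)/def2-SVP in the gas phase. Going from B3LYP-D3(BJ)/def2-SVP to B3LYP/def2-SVP//B3LYP-D3(BJ)/def2-SVP, in electronic energy in the gas phase, moves the barrier, counted from the reactant at its lowest located minimum, by 0.1 kcal/mol, which counts as about the same.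

What does a larger basis set give with the dispersion term back in place? Here the computed result is a barrier in electronic energy above the reactant at its lowest located minimum at B3LYP-D3(BJ)/def2-TZVP//B3LYP-D3(BJ)/def2-SVP in the gas phase that comes to 20.4 kcal/mol. For the two sides there is a -2.8 kcal/mol reaction energy in electronic energy between the separate, relaxed molecules of the two sides at B3LYP-D3(BJ)/def2-TZVP//B3LYP-D3(BJ)/def2-SVP in the gas phase. Going from B3LYP-D3(BJ)/def2-SVP to B3LYP-D3(BJ)/def2-TZVP//B3LYP-D3(BJ)/def2-SVP, in electronic energy in the gas phase, lowers the barrier, counted from the reactant at its lowest located minimum, by 1.2 kcal/mol.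

What does a different functional give, taken with two basis sets? With the first basis set, the calculation on the same geometries has a barrier in electronic energy above the reactant at its lowest located minimum at M06-2X/6-311+G(d,p)//B3LYP-D3(BJ)/def2-SVP in the gas phase that comes to 24.8 kcal/mol. Next to that comes a -0.5 kcal/mol reaction energy in electronic energy between the separate, relaxed molecules of the two sides at M06-2X/6-311+G(d,p)//B3LYP-D3(BJ)/def2-SVP in the gas phase. Going from B3LYP-D3(BJ)/def2-SVP to M06-2X/6-311+G(d,p)//B3LYP-D3(BJ)/def2-SVP, in electronic energy in the gas phase, raises the barrier, counted from the reactant at its lowest located minimum, by 3.1 kcal/mol.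

And with the second basis set? On the same geometries the calculation now shows a barrier in electronic energy above the reactant at its lowest located minimum at M06-2X/def2-TZVP//B3LYP-D3(BJ)/def2-SVP in the gas phase that comes to 24.5 kcal/mol. The two sides are separated by a -1.2 kcal/mol reaction energy in electronic energy between the separate, relaxed molecules of the two sides at M06-2X/def2-TZVP//B3LYP-D3(BJ)/def2-SVP in the gas phase. Going from B3LYP-D3(BJ)/def2-SVP to M06-2X/def2-TZVP//B3LYP-D3(BJ)/def2-SVP, in electronic energy in the gas phase, raises the barrier, counted from the reactant at its lowest located minimum, by 2.8 kcal/mol.

One further functional remains, and what does it give for the opening? On those geometries it comes out with a barrier in electronic energy above the reactant at its lowest located minimum at PBE0-D3(BJ)/def2-TZVP//B3LYP-D3(BJ)/def2-SVP in the gas phase that comes to 22.9 kcal/mol. For the two sides it has a 1.6 kcal/mol reaction energy in electronic energy between the separate, relaxed molecules of the two sides at PBE0-D3(BJ)/def2-TZVP//B3LYP-D3(BJ)/def2-SVP in the gas phase. Going from B3LYP-D3(BJ)/def2-SVP to PBE0-D3(BJ)/def2-TZVP//B3LYP-D3(BJ)/def2-SVP, in electronic energy in the gas phase, raises the barrier, counted from the reactant at its lowest located minimum, by 1.2 kcal/mol.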